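What can be read off the drawings before any energy is asked for? In `C/[N+:5]([CH2-:2])=[CH:6]\C#N` the positively charged N5 carries a methyl group and sits between two carbons. C2 is a bare methylene end with the formal negative charge, and C6 bears a hydrogen and a cyano group. In `COC[CH:1]=[CH2:3]` the alkene carbon C1 carries a methoxymethyl group, while C3 is an unsubstituted methylene end. C6-C1 forms and C2-C3 forms, and the outcome is `COC[C@H:1]1[C@H:6](C#N)[N:5](C)[CH2:2][CH2:3]1`, a five-membered ring with one nitrogen atom in it. The transition state has the exo shape.

How high should the climb be? The forecaster reasoned that the cyano group stabilises the ylide and makes it less reactive than an unsubstituted one. It thought that the alkene is essentially unactivated, so that it would offer no electronic bias. With only modest distortion of the ylide assumed, the barrier was expected to be an ordinary one for a stabilised ylide meeting a simple alkene. The forecaster judged the reaction energy to be strongly negative, since two pi systems would become two carbon-carbon single bonds. It reasoned that the cyano stabilisation of the ylide should take away some of that drive.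

A number means nothing until its convention is fixed: barriers are counted from the separated molecules; unless something else is named they are given in electronic energy, in the gas phase, at ωB97M-V/def2-TZVP//B3LYP-D3(BJ)/def2-SVP. On that footing the saddle point stands for a 2.0 kcal/mol barrier in electronic energy above the separated molecules at ωB97M-V/def2-TZVP//B3LYP-D3(BJ)/def2-SVP in the gas phase. The blind forecast of 15.0 kcal/mol for the barrier in electronic energy above the separated molecules at ωB97M-V/def2-TZVP//B3LYP-D3(BJ)/def2-SVP in the gas phase lies 13.0 kcal/mol over the calculated value. The other side of the step comes with a reaction energy of -67.8 kcal/mol in electronic energy between the separate, relaxed molecules of the two sides at ωB97M-V/def2-TZVP//B3LYP-D3(BJ)/def2-SVP in the gas phase. As for the energy of the whole step, the blind forecast of -45.0 kcal/mol for the reaction energy in electronic energy between the separate, relaxed molecules of the two sides at ωB97M-V/def2-TZVP//B3LYP-D3(BJ)/def2-SVP in the gas phase lies 22.8 kcal/mol over the calculated value.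

From where else can one count? The two partners form a complex on their way to the saddle point, and from that starting point the calculation finds a 5.5 kcal/mol barrier in electronic energy above the complex of the two partners at ωB97M-V/def2-TZVP//B3LYP-D3(BJ)/def2-SVP in the gas phase.

What do other levels say on the same geometries? Side by side, the barrier in electronic energy above the separated molecules in the gas phase, always with the saddle point and the minima on both sides as optimised at B3LYP-D3(BJ)/def2-SVP, comes to -0.8 kcal/mol at B3LYP-D3(BJ)/def2-SVP, 2.4 kcal/mol at M06-2X/def2-TZVP, -1.5 kcal/mol at PBE0-D3(BJ)/def2-SVP, 0.8 kcal/mol at ωB97X-D/def2-SVP and 2.0 kcal/mol at ωB97M-V/def2-TZVP. Against the geometry's own level, going from B3LYP-D3(BJ)/def2-SVP to M06-2X/def2-TZVP//B3LYP-D3(BJ)/def2-SVP, in electronic energy in the gas phase, raises the barrier, counted from the separated molecules, by 3.2 kcal/mol. Likewise, going from B3LYP-D3(BJ)/def2-SVP to ωB97X-D/def2-SVP//B3LYP-D3(BJ)/def2-SVP, in electronic energy in the gas phase, raises the barrier, counted from the separated molecules, by 1.5 kcal/mol. For the third, going from B3LYP-D3(BJ)/def2-SVP to PBE0-D3(BJ)/def2-SVP//B3LYP-D3(BJ)/def2-SVP, in electronic energy in the gas phase, moves the barrier, counted from the separated molecules, by 0.7 kcal/mol, which counts as about the same.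

What does a surrounding medium do? In the computed models, going from the gas phase to a conductor-like polarizable continuum model of toluene at B3LYP-D3(BJ)/def2-SVP, in electronic energy, moves the barrier, counted from the separated molecules, by 0.9 kcal/mol, which counts as about the same. Finally, going from the gas phase to a conductor-like polarizable continuum model of acetonitrile at B3LYP-D3(BJ)/def2-SVP, in electronic energy, raises the barrier, counted from the separated molecules, by 1.7 kcal/mol.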